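What has to happen to the bonds in `CC(C)(C)C[C@@:2]1([N:1](C)C)[N:6]=[N:7]1>>CC(C)(C)C[C:2][N:1](C)C.[N:6]#[N:7]`, and how high is the barrier for it?

Two bonds have to be broken, C2-N6 and C2-N7, and none has to be made. Both of them join the carbon C2 to a ring nitrogen. As drawn, from left to right, this step is a loss of dinitrogen from a diazirine to a carbene.

Take the reactant, `C[N:1](C)[C:2]1(CC(C)(C)C)[N:6]=[N:7]1`, atom by atom. Its ring has three atoms: the carbon C2 and the two nitrogens N6 and N7. N6 and N7 are joined to each other by a double bond, and each of them has C2 as its other neighbour. Neither ring nitrogen carries a substituent or a hydrogen. All the substitution of the ring stands on C2, which has four bonds as drawn: two to the ring nitrogens and two to groups outside the ring. One of these groups is a dimethylamino group, attached to C2 through N1, which carries two methyl groups. The other is a neopentyl group: a methylene carbon attached to C2 and joined in turn to a carbon with three methyl groups. C2 itself bears no hydrogen, and no atom in the drawing has a formal charge.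

Breaking C2-N6 and C2-N7 takes the ring apart, so the two nitrogens leave as a separate molecule, `[N:6]#[N:7]`, drawn with a triple bond between N6 and N7 where the ring had a double bond. What remains is `C[N:1](C)[C:2]CC(C)(C)C`, in which C2 is the carbene centre, with two bonds: one to N1 and one to the methylene carbon.

On geometries from B3LYP-D3(BJ)/def2-SVP throughout: electronic energies in the gas phase, with barriers from the reactant at its lowest located minimum. From B3LYP/def2-SVP to B3LYP-D3(BJ)/def2-SVP this step's barrier goes from 15.7 kcal/mol to 16.1 kcal/mol: by +0.4 kcal/mol. Of its class 53 steps are computed alike: for them that move has a median of -0.3 kcal/mol, and eight of ten lie between -0.9 kcal/mol and +0.6 kcal/mol: this step lies inside that span. Between B3LYP/def2-SVP and B3LYP-D3(BJ)/def2-SVP the class's median move is small, -0.3 kcal/mol: on a next step of this class computed alike it is the allowance that counts: 0.9 kcal/mol around the barrier at B3LYP/def2-SVP with the median added, as in eight of ten or more of these steps. For this step the sum is 15.4 kcal/mol and the barrier at B3LYP-D3(BJ)/def2-SVP 16.1 kcal/mol: 0.7 kcal/mol apart, within the allowance; without the median added the miss is 0.4 kcal/mol; this step is one of the 53 steps counted.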